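In `C[C:6](C)=[S+:2][O-:9]` the carbon C6 carries two methyl groups and is double-bonded to S2, which bears the formal positive charge; O9 is bonded to S2 and carries the formal negative charge. In `CC(C)C[C:3]#[CH:8]` the triple bond runs between C3 and C8. C3 carries a methylene group that leads to a branching carbon with two methyl groups, and C8 carries a hydrogen. C6 and O9 must each bond to one alkyne carbon, and two pairings are open. In the substituted carbon at carbon path, `C[C:6](C)=[S+:2][O-:9].CC(C)C[C:3]#[CH:8]>>CC(C)C[C:3]1=[CH:8][O:9][S:2][C:6]1(C)C`, C6-C3 and O9-C8 form, and the product is `CC(C)CC1=COSC1(C)C`. In the substituted carbon at oxygen path, `C[C:6](C)=[S+:2][O-:9].CC(C)C[C:3]#[CH:8]>>CC(C)C[C:3]1=[CH:8][C:6](C)(C)[S:2][O:9]1`, C6-C8 and O9-C3 form, and the product is `CC(C)C[C:3]1=[CH:8][C:6](C)(C)[S:2][O:9]1`. Each product holds a ring of five atoms: the two alkyne carbons, C6, S2 and O9. In both products the triple bond between C3 and C8 has become a double bond, and C6-S2 drops to a single bond.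

From these structures the forecaster reasoned that C6, with its two methyl groups, would feel the branched chain on C3 if these two carbons met in one new bond. The forecaster argued that this contact should raise the barrier of the substituted carbon at carbon path. The forecaster judged that the small oxygen O9 would sit more comfortably on C3, while C6 would reach the bare terminal carbon C8. The forecaster thought, probably mistakenly, that C6 should be the more nucleophilic end of the dipole; in a sulfine such as this one, that end is usually the oxygen. The forecaster reasoned that the frontier orbital density of the alkyne would be skewed toward C8, and that C6 should prefer to bond there. The forecaster expected that the substituted carbon at oxygen path would have the lower barrier. The forecaster guessed a figure for the gap between the two barriers as well.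

What follows is electronic energy at ωB97M-V/def2-TZVP on geometries from B3LYP-D3(BJ)/def2-SVP in the gas phase wherever nothing else is named, with each barrier counted from the separated molecules. The blind forecast that the substituted carbon at oxygen path would have the lower barrier holds: the barrier in electronic energy above the separated molecules at ωB97M-V/def2-TZVP//B3LYP-D3(BJ)/def2-SVP in the gas phase on the substituted carbon at carbon path, 25.8 kcal/mol, is higher than that on the substituted carbon at oxygen path, 23.2 kcal/mol. As for the size of that gap, the blind forecast of 2.5 kcal/mol for the gap by which the substituted carbon at oxygen path would lie below the other, both barriers taken in electronic energy above the separated molecules at ωB97M-V/def2-TZVP//B3LYP-D3(BJ)/def2-SVP in the gas phase, came out 0.1 kcal/mol too small, which counts as a hit.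

The two saddle points can now be followed in turn. At each transition state the reacting atoms form a ring of five atoms. By bond order is meant the Wiberg bond order in the IAO basis, at B3LYP-D3(BJ)/def2-SVP. Along the path that joins C6 to C3, the optimised structure has 2.30 Å for C6-C3 and 2.06 Å for O9-C8 at the transition state of the substituted carbon at carbon path. C6-C3 stands at 32% of its change in bond order, and O9-C8 stands at 30% of its change in bond order. At the transition state of the substituted carbon at carbon path, C6-C3 and O9-C8 are about equally far along. Along the path that joins C6 to C8, the optimised structure has 2.15 Å for C6-C8 and 2.26 Å for O9-C3 at the transition state of the substituted carbon at oxygen path. C6-C8 stands at 37% of its change in bond order, and O9-C3 stands at 24% of its change in bond order. Placed on the reaction coordinate, the transition state is early in both paths.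

With both saddle points in hand, the substituted carbon at oxygen path is favoured over the substituted carbon at carbon path, of the paths computed, and the barrier in electronic energy above the separated molecules at ωB97M-V/def2-TZVP//B3LYP-D3(BJ)/def2-SVP in the gas phase of the substituted carbon at oxygen path lies 2.6 kcal/mol below that of the substituted carbon at carbon path. The two rings also differ in the energy of their formation: the reaction energy in electronic energy between the separate, relaxed molecules of the two sides at ωB97M-V/def2-TZVP//B3LYP-D3(BJ)/def2-SVP in the gas phase on the substituted carbon at oxygen path, -49.5 kcal/mol, is lower than that on the substituted carbon at carbon path, -44.9 kcal/mol. For the method that supplied the geometries, the barrier in electronic energy above the separated molecules at B3LYP-D3(BJ)/def2-SVP in the gas phase on the substituted carbon at oxygen path, 13.7 kcal/mol, is lower than that on the substituted carbon at carbon path, 15.9 kcal/mol.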